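In `Clc1ccc([N:9]=[N+:2]=[N-:1])cc1` the chlorophenyl ring sits on N9, N2 stands in the middle of the chain of three nitrogens, and N1 is its bare terminal atom. In `C=CC(=O)[CH:8]=[CH2:4]` a carbonyl group sits directly on C8, while C4 is a bare methylene end. A further vinyl group is bonded to the carbonyl carbon and stays untouched in both products.

Two pairings are open from these molecules. The substituted carbon at substituted nitrogen path joins N9 to C8 and N1 to C4: `Clc1ccc([N:9]=[N+:2]=[N-:1])cc1.C=CC(=O)[CH:8]=[CH2:4]>>C=CC(=O)[C@H:8]1[N:9](c2ccc(Cl)cc2)[N:2]=[N:1][CH2:4]1`. The substituted carbon at terminal nitrogen path joins N9 to C4 and N1 to C8: `Clc1ccc([N:9]=[N+:2]=[N-:1])cc1.C=CC(=O)[CH:8]=[CH2:4]>>C=CC(=O)[C@@H:8]1[N:1]=[N:2][N:9](c2ccc(Cl)cc2)[CH2:4]1`. Either way two bonds form, a ring of five atoms closes, and N9-N2 and C8-C4 each drop to a single bond. The two products differ in what stands next to the aryl-bearing N9: the acyl-bearing C8 in one, the methylene C4 in the other.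

The forecaster reasoned that the filled orbital of the azide would carry its largest share at N1 (a mistake, since in an azide that share lies on the substituted nitrogen, here N9) and that the empty orbital of the enone would have its largest lobe at C4. The forecaster thought that donation from the azide into the alkene would set the regiochemistry. From the mistaken premise about N1, the forecaster argued that the substituted carbon at substituted nitrogen path would pair those two lobes, and that the other path would give up that stabilization. The aryl group on N9 and the acyl group on C8 would become neighbours across the forming bond, and that contact should push back against the supposed match. The forecaster judged that the electronic match would outweigh that contact. The forecaster expected that the substituted carbon at substituted nitrogen path would have the lower barrier.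

What follows is electronic energy at ωB97M-V/def2-TZVP on geometries from B3LYP-D3(BJ)/def2-SVP in the gas phase, with each barrier counted from the separated molecules, wherever nothing else is named. The blind forecast that the substituted carbon at substituted nitrogen path would have the lower barrier does not hold: the barrier in electronic energy above the separated molecules at ωB97M-V/def2-TZVP//B3LYP-D3(BJ)/def2-SVP in the gas phase on the substituted carbon at substituted nitrogen path, 15.5 kcal/mol, and that on the substituted carbon at terminal nitrogen path, 14.8 kcal/mol, are about the same. In the calculation, the barrier in electronic energy above the separated molecules at ωB97M-V/def2-TZVP//B3LYP-D3(BJ)/def2-SVP in the gas phase of the substituted carbon at terminal nitrogen path and that of the substituted carbon at substituted nitrogen path lie 0.7 kcal/mol apart, which counts as about the same. With that gap, the substituted carbon at terminal nitrogen path and the substituted carbon at substituted nitrogen path lie too close to name a winner. The two ring products come next, and the reaction energy in electronic energy between the separate, relaxed molecules of the two sides at ωB97M-V/def2-TZVP//B3LYP-D3(BJ)/def2-SVP in the gas phase on the substituted carbon at substituted nitrogen path, -30.5 kcal/mol, and that on the substituted carbon at terminal nitrogen path, -30.8 kcal/mol, are about the same.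

The saddle points of the two paths share a shape: the reacting atoms form a ring of five atoms, and each is s-cis, with the oxygen of the non-reacting carbonyl group on the same side of its bond to C8 as the double bond between C8 and C4. For these saddle points, by bond order is meant the Wiberg bond order in the IAO basis, by charge the IAO charge, at B3LYP-D3(BJ)/def2-SVP. As to position on the path, the transition state is early in both paths. Across the pair, the two paths are about the same in the mean share of their change in bond order that the two forming bonds have made and the charge on N1, all at the transition state. The pair differs in the balance between the two forming bonds, where the synchronicity at the transition state of the substituted carbon at terminal nitrogen path, 0.88, is larger than that at the transition state of the substituted carbon at substituted nitrogen path, 0.75. At the transition state of the substituted carbon at substituted nitrogen path, N1-C4 is further along than N9-C8. The aryl-bearing nitrogen offers a further contrast: the charge on N9 at the transition state of the substituted carbon at terminal nitrogen path, -0.15 e, is more positive than that at the transition state of the substituted carbon at substituted nitrogen path, -0.18 e. The alkene carbons on the substituted carbon at substituted nitrogen path appear as C8 with a charge of -0.17 e at the transition state of the substituted carbon at substituted nitrogen path and C4 with a charge of -0.23 e. On the other path the same two positions appear as C8 with a charge of -0.21 e at the transition state of the substituted carbon at terminal nitrogen path and C4 with a charge of -0.20 e. A further pair of barriers comes from the geometry calculations themselves, and the barrier in electronic energy above the separated molecules at B3LYP-D3(BJ)/def2-SVP in the gas phase on the substituted carbon at substituted nitrogen path, 9.2 kcal/mol, and that on the substituted carbon at terminal nitrogen path, 9.2 kcal/mol, are about the same.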